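Here is the problem I set myself. Take `C/[CH:3]=[CH:5]/N.C[CH:7](C)[CH3:1]>>C[C:7](C)=[CH2:1].C[CH2:3][CH2:5]N`, in which two hydrogens go from an alkane to an alkene. Barriers are counted from the separate reactants, each as the data set optimised it on its own; unless something else is named they are given in electronic energy, in the gas phase, at B3LYP-D3/TZVP. The RGD1 data set reports no path followed from this saddle point at a DFT level; it assigned the saddle point to this reaction with a trained classifier; the energies, at B3LYP-D3/TZVP, are the set's own, and the bond orders and charges are ours, at B3LYP-D3(BJ)/def2-SVP on the set's geometries. How high is the barrier, and which of H1-C3 and C7-H7 is further along at the transition state?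

I read the structures. The alkane is `C[CH:7](C)[CH3:1]`. C7 is its central carbon and carries H7. C1 is one of its methyl carbons and carries H1. C7 and C1 are bonded to each other. The other reactant is `C/[CH:3]=[CH:5]/N`. C3 and C5 are the two carbons of its double bond. C3 bears the methyl group. C5 bears the amino group.

Now the products. In `[CH2:1]=[C:7](C)C` the hydrogens H7 and H1 are gone from C7 and C1. In `C[CH2:3][CH2:5]N` they sit on C5 and C3. I commit to the list. C7-H7 breaks. C1-H1 breaks. H7-C5 forms. H1-C3 forms. C7-C1 rises to a double bond. C5-C3 drops to a single bond.

What kind of transition state is this? I count the reacting atoms: C7, H7, C5, C3, H1, C1. They close a ring of six atoms. Both hydrogens belong to that one ring.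

Where do the two hydrogens sit at the saddle point? The calculation gives lengths of 1.46 Å for H7-C5 and 1.30 Å for H1-C3 and 1.30 Å for C7-H7 and 1.50 Å for C1-H1 at the transition state.

Distances alone leave my second question open. I need bond orders, and a word on what they mean: the bond orders are of Wiberg's kind, in the IAO basis and the charges are IAO charges, at B3LYP-D3(BJ)/def2-SVP on the data set's geometries. How far has each of the two bonds in question come? The calculation finds that H1-C3 has made 59% of its change in bond order at the transition state, and that C7-H7 has made 43% of its change in bond order. On the pair I was asked about: at the transition state, H1-C3 is further along than C7-H7.

And the ring as a whole? The calculation finds that on average the four forming and breaking bonds stand at 51% of their change in bond order at the transition state, and the transition state is central.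

What of the two carbon-carbon bonds in the ring? The calculation gives C7-C1 with a bond order of 1.29 at the transition state and C5-C3 with a bond order of 1.26.

Now the height. Two bonds to hydrogen break and two form in one ring. What does that cost? The calculation gives a 52.4 kcal/mol barrier in electronic energy at B3LYP-D3/TZVP in the gas phase (above the separate reactants, each as the data set optimised it on its own).

How do the two sides compare? One double bond is traded for another. The calculation gives a reaction energy in electronic energy at B3LYP-D3/TZVP in the gas phase (between the molecules of the two sides, each as the data set optimised it on its own) that comes to 4.6 kcal/mol. For the way back it gives a reverse barrier of 47.9 kcal/mol in electronic energy at B3LYP-D3/TZVP in the gas phase (above the separate products, each as the data set optimised it on its own).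

In short: a barrier of 52.4 kcal/mol in electronic energy at B3LYP-D3/TZVP in the gas phase (above the separate reactants, each as the data set optimised it on its own); H1-C3 further along than C7-H7 at the transition state.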